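`C[Si](C)(C)O[C:5]1=[CH:9][CH2:4][O:1][S@@:8](=O)[CH2:7]1>>C[Si](C)(C)O[C:5]([CH:9]=[CH2:4])=[CH2:7].O=[S:8]=[O:1]`

`O=[S@@:8]1[CH2:7][CH:5]=[CH:9][CH2:4][O:1]1>>O=[S:8]=[O:1].[CH2:7]=[CH:5][CH:9]=[CH2:4]`

The two reactions shown share their class: either one, taken from left to right as drawn, is a retro-hetero-Diels-Alder loss of sulfur dioxide from a sultine to a diene.

In the trimethylsiloxy member and the hydrogen member alike, the left-hand side is one molecule, a six-membered ring of the atoms S8, C7, C5, C9, C4 and O1 with a double bond between C5 and C9, and sulfur dioxide stands on the right-hand side. Beside the sulfur dioxide, the right-hand side holds a second molecule, an open chain of the four carbons C7, C5, C9 and C4. Two ring bonds are gone on the right-hand side: C7-S8 and C4-O1. S8 and O1 remain joined in the sulfur dioxide, where O1-S8 rises to a double bond. In the carbon chain, C7-C5 and C9-C4 each rise to a double bond, and C5-C9 drops to a single bond. The one group that is changed stands on C5: the trimethylsiloxy member carries a trimethylsiloxy group there, bonded through its oxygen, and the hydrogen member carries a hydrogen. C5 is thus itself an atom whose bonds change. In the ring it sits next to C7, the carbon whose bond to S8 breaks, and in the chain it is an inner carbon, between C7 and C9.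

The four reaction energies are electronic energies, computed at B3LYP-D3(BJ)/def2-SVP; right-hand side less left-hand side, taken between the separate, relaxed molecules of the two sides: that is either member's reaction energy; lower means further towards the negative; at 1.0 kcal/mol or less apart, two reaction energies are too close to call; the same structures, those optimised in the gas phase, are used in both media.

The trimethylsiloxy member's reaction energy in the gas phase amounts to 16.2 kcal/mol, the hydrogen member's to 14.4 kcal/mol: a difference of 1.8 kcal/mol, and the hydrogen member lies lower.

In a conductor-like polarizable continuum model of acetonitrile the reaction energy of the trimethylsiloxy member is 15.9 kcal/mol and that of the hydrogen member 15.5 kcal/mol: too close to call, the difference being 0.4 kcal/mol.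

The difference, the hydrogen member's reaction energy less the trimethylsiloxy member's, is itself a reaction energy: that of a formal exchange, the hydrogen member's reaction run forwards and the trimethylsiloxy member's run backwards.

On going from the gas phase to the conductor-like model of acetonitrile the reaction energy of the trimethylsiloxy member shifts by -0.3 kcal/mol, the one of the hydrogen member by +1.1 kcal/mol; the difference was -1.8 kcal/mol and becomes -0.4 kcal/mol: a change of 1.4 kcal/mol.

Within the class (240 counted pairs from 221 reactions), signs aside, the median is 0.6 kcal/mol for a reaction energy's shift and 0.3 kcal/mol for a difference's change, and 0.7 kcal/mol bounds the change in eight pairs out of ten; a lower member is named in the gas phase in 132 pairs; in the conductor-like model of acetonitrile that member stays lower in 120, gives way in none, and the call is too close in 12; this pair is part of that count.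

If a further pair from the class is to be judged, take the difference as it stands in the gas phase and use that value in the conductor-like model of acetonitrile: eight pairs out of ten stay within 0.7 kcal/mol; the ranking is kept in 120 of 132 ranked pairs; the 0.3 kcal/mol of a difference compares with 0.6 kcal/mol for a reaction energy on its own: at least double; what is measured is the change of medium, not the error of the continuum model.

In this pair the difference changes by 1.4 kcal/mol, outside the rule's 0.7 kcal/mol; and a ranking is possible in the gas phase (the hydrogen member lower) but not in the conductor-like model of acetonitrile.

How often such an estimate holds was counted on some computed cases of the class; for further cases it may hold less often.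

The def2-SVP basis is too small for the bonds of oxidised sulfur. B3LYP-D3(BJ)/def2-SVP puts the gas-phase reaction energies too high: on the same geometries ωB97M-V/def2-TZVP gives +8.6 kcal/mol for the trimethylsiloxy member and +8.8 kcal/mol for the hydrogen member. By those values the two reaction energies are too close to rank. In acetonitrile, by the same solvent shifts as above, they become +8.3 kcal/mol for the trimethylsiloxy member and +9.9 kcal/mol for the hydrogen member, so there the trimethylsiloxy member has the lower reaction energy.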